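`CC(C)(CC#N)[C:4]#[CH:2].C[BH:9]C`

At C4 of the alkyne stands a quaternary carbon that bears two methyl groups and a cyanomethyl group, while C2, the other end of the triple bond, bears one hydrogen; the boron atom B9 of the borane bears two methyl groups and the hydrogen H9. The step as drawn is `CC(C)(CC#N)[C:4]#[CH:2].C[BH:9]C>>CC(C)(CC#N)[C:4](=[CH2:2])[B:9](C)C`. The step drawn here, read from left to right, is a hydroboration of an alkyne by a free monomeric borane, boron and hydrogen adding to one side over four centres. The left side holds two molecules: `[CH:2]#[C:4]C(C)(C)CC#N`, a terminal alkyne with a cyano group at the end of its side chain, and `C[BH:9]C`, dimethylborane. The right side holds one molecule, `[CH2:2]=[C:4]([B:9](C)C)C(C)(C)CC#N`, an alkenylborane that carries the cyano group in the same side chain. Two bonds are new on the product side, C4-B9 and C2-H9, and one is gone, B9-H9. Boron is attached at C4, the internal carbon of the former alkyne, and H9 at the terminal carbon C2. C4-C2 is a triple bond in the alkyne and a double bond in the product. C2 is now a methylene end, with the former H9 beside the hydrogen it bore in the alkyne. C4 bears no hydrogen on either side, and in the product it is joined to boron and to the quaternary carbon. Each reaction energy is the difference between the separate, relaxed molecules of the two sides: what the product side has, less what the reactant side has; the geometries, the harmonic frequencies and the energies all come from one level, B3LYP-D3(BJ)/def2-SVP in the gas phase; the class is one in which two molecules become one. For this step the calculation gives a reaction energy of -49.5 kcal/mol in electronic energy and of -45.0 kcal/mol with zero-point energy: its correction is +4.5 kcal/mol. The correction is a change in zero-point energy, the energy that every vibration keeps even at absolute zero: two molecules end as one, so free motion has turned into further vibrations, and the product side holds more zero-point energy. Class aside, over 22,029 computed steps in which two molecules become one, none larger than 28 non-hydrogen atoms, the corrections have their median at +4.5 kcal/mol; +3.4 kcal/mol to +5.6 kcal/mol holds four in five; for a step whose class is not counted, that gives: electronic reaction energy plus 4.5 kcal/mol, margin 1.1 kcal/mol. That margin comes from the classes counted, most of them cycloadditions, and holds less often outside them. For the 104 steps counted in this class alone the correction has a median of +4.4 kcal/mol and spans +3.8 kcal/mol to +4.6 kcal/mol in four cases of five; this step lies inside that range. The class's rule gives a further step's reaction energy with zero-point energy as its electronic reaction energy plus 4.4 kcal/mol, give or take 0.6 kcal/mol (how far that range reaches from its median); it is the correction's spread that the margin measures: how accurate the reaction energy is at this level is another matter. For this step the coarser estimate, -45.0 kcal/mol, meets the computed value to the tenth. The class's rule on this step: -49.5 kcal/mol plus 4.4 kcal/mol gives -45.1 kcal/mol, 0.1 kcal/mol from the computed -45.0 kcal/mol, inside the class's margin of 0.6 kcal/mol; on this step the rule by the count of molecules is the closer of the two.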